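I have one pair of starting structures: `Br[c:8]1[cH:1][cH:9]o[cH:6]1` and `C1CC[C:5](=[S:2])CC1`. What differs between the paths is which end of the second molecule goes where.

The first molecule is a ring of five atoms with one oxygen. Bromine stands on C8. C6 is joined to C8 and to the oxygen. C9 is joined to C1 and to the oxygen. So the two carbons beside the oxygen are different ends: C6 has the bromine-bearing carbon as its neighbour, and C9 has C1. The second molecule carries a double bond from C5 to S2, with C5 in a ring of six atoms. C5 and S2 must bridge C6 and C9. I see two ways to lay that bridge.

One way is the sulfur near inner substituent path: `Br[c:8]1[cH:1][cH:9]o[cH:6]1.C1CC[C:5](=[S:2])CC1>>Br[C:8]1=[CH:1][C@H:9]2O[C@@H:6]1[S:2][C:5]21CCCCC1`. Here C9-C5 forms and C6-S2 forms. S2 lands on the carbon beside C8. The other way is the sulfur far from inner substituent path: `Br[c:8]1[cH:1][cH:9]o[cH:6]1.C1CC[C:5](=[S:2])CC1>>Br[C:8]1=[CH:1][C@@H:9]2O[C@H:6]1[C:5]1(CCCCC1)[S:2]2`. Here C6-C5 forms and C9-S2 forms. Same atoms, swapped partners.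

Each path forms two bonds, and the old ring changes with them. C1-C8 rises to a double bond. C9-C1 and C8-C6 drop to a single bond. C5-S2 drops to a single bond too.

I have three things to ask. How high is each barrier? Does one path stand clear of the other? Where does the charge sit at each transition state?

I go to the saddle points now, and I fix my terms: by bond order is meant the Wiberg bond order in the IAO basis, by charge the IAO charge, at B3LYP-D3(BJ)/def2-SVP.

I take the sulfur near inner substituent path. How even is the bond making there? It has a synchronicity of 0.91 at the transition state of the sulfur near inner substituent path. The two ring carbons that take on new partners carry 0.05 e on C9 at the transition state of the sulfur near inner substituent path and 0.07 e on C6.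

Now the other path, with its partners swapped. It shows a synchronicity of 0.86 at the transition state of the sulfur far from inner substituent path. Its two ring carbons carry 0.04 e on C6 at the transition state of the sulfur far from inner substituent path and 0.09 e on C9.

Next, the heights. Unless something else is named, an energy here is an electronic energy at ωB97M-V/def2-TZVP on geometries from B3LYP-D3(BJ)/def2-SVP in the gas phase and a barrier is counted from the separated molecules. I set the two paths side by side: the barrier in electronic energy above the separated molecules at ωB97M-V/def2-TZVP//B3LYP-D3(BJ)/def2-SVP in the gas phase on the sulfur near inner substituent path, 12.3 kcal/mol, and that on the sulfur far from inner substituent path, 11.7 kcal/mol, are about the same. I want the gap as one number. The barrier in electronic energy above the separated molecules at ωB97M-V/def2-TZVP//B3LYP-D3(BJ)/def2-SVP in the gas phase of the sulfur far from inner substituent path and that of the sulfur near inner substituent path lie 0.6 kcal/mol apart, which counts as about the same. Can I separate them? The sulfur far from inner substituent path and the sulfur near inner substituent path lie too close to name a winner.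

What about the product side? The reaction energy in electronic energy between the separate, relaxed molecules of the two sides at ωB97M-V/def2-TZVP//B3LYP-D3(BJ)/def2-SVP in the gas phase on the sulfur near inner substituent path, -15.4 kcal/mol, and that on the sulfur far from inner substituent path, -15.4 kcal/mol, are about the same.

Where do the saddle points stand along the path? The transition state is central in both paths. The two paths are about the same in the mean share of their change in bond order that the two forming bonds have made and the charge on C5, all at the transition state.

I turn to S2, the atom that changes partner. The charge on S2 at the transition state of the sulfur near inner substituent path, -0.14 e, is more positive than that at the transition state of the sulfur far from inner substituent path, -0.17 e.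

One last question: what do the energies of the geometry calculation itself give for the two barriers? The barrier in electronic energy above the separated molecules at B3LYP-D3(BJ)/def2-SVP in the gas phase on the sulfur far from inner substituent path, 7.3 kcal/mol, is lower than that on the sulfur near inner substituent path, 8.4 kcal/mol.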